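Which bonds have to be made and which broken in `O=[C:7]1[CH2:3][C@@:4](C2CCCC2)(C(F)(F)F)[O:9]1>>O=[C:7]=[CH2:3].FC(F)(F)[C:4](C1CCCC1)=[O:9]`?

C3-C4 and O9-C7 are the two bonds that break, and no bond forms between atoms that are unbonded on the left. The step drawn here, read from left to right, is a [2+2] cycloreversion of a beta-lactone to a ketene and a carbonyl compound.

The reactant `O=[C:7]1[CH2:3][C@@:4](C2CCCC2)(C(F)(F)F)[O:9]1` holds a four-membered ring of three carbon atoms and one oxygen atom. C7 is a carbonyl carbon: it bears an oxygen outside the ring by a double bond, and within the ring it is linked to C3 and O9. C3 is a methylene carbon between C7 and C4. C4 carries O9, C3, a cyclopentyl group and a trifluoromethyl group, and it is drawn as a stereocentre.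

On the right stand two separate molecules. The ketene `[CH2:3]=[C:7]=O` contains C3 and C7: C3-C7 rises to a double bond, with C3 as the methylene end and C7 double-bonded to its carbonyl oxygen as well. The carbonyl compound `[O:9]=[C:4](C1CCCC1)C(F)(F)F` contains C4 and O9: C4-O9 rises to a double bond, and C4, bearing the cyclopentyl group and the trifluoromethyl group, is drawn with no stereocentre.

Electronic energies in the gas phase are used throughout; by reaction energy is meant the difference between the separate, relaxed molecules of the two sides; one set of geometries, optimised at B3LYP-D3(BJ)/def2-SVP, serves both levels. For this step the calculation gives a reaction energy of 27.3 kcal/mol at B3LYP/def2-SVP and of 33.1 kcal/mol at B3LYP-D3(BJ)/def2-SVP: the reaction energy shifts by +5.8 kcal/mol. Within the class, over 167 counted steps, the median shift is +5.4 kcal/mol, with eight of ten between +3.8 kcal/mol and +6.6 kcal/mol; this step, one of those counted, lies inside that span. As to a further step of the class, the reaction energy at B3LYP-D3(BJ)/def2-SVP is estimated as the one at B3LYP/def2-SVP plus 5.4 kcal/mol, give or take 1.6 kcal/mol (how far that span reaches from its median); it is the shift's spread that the margin measures: how near either level comes to the true value is another matter. This step by the rule: 27.3 kcal/mol plus 5.4 kcal/mol comes to 32.7 kcal/mol, where B3LYP-D3(BJ)/def2-SVP gives 33.1 kcal/mol; the two values lie 0.4 kcal/mol apart, inside the margin.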